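`C/[CH:1]=[CH:10]\C1OCCO1.C[C:9](=[O:2])[O:4][OH:3]>>C[C@@H:1]1[C@H:10](C2OCCO2)[O:3]1.C[C:9]([OH:2])=[O:4]`

`C[Si](C)(C)/[CH:10]=[CH:1]\C.C[C:9](=[O:2])[O:4][OH:3]>>C[Si](C)(C)[C@H:10]1[C@@H:1](C)[O:3]1.C[C:9]([OH:2])=[O:4]`

One class holds both reactions shown: taken from left to right as drawn, either one is an epoxidation of an alkene by a peracid (the Prilezhaev reaction).

The 1,3-dioxolan-2-yl member and the trimethylsilyl member use the same peracid, and in each the alkene has a C1-C10 double bond with a methyl group on C1. The left-hand side of each reaction holds that alkene and the peracid, two separate molecules. The right-hand side holds an epoxide and acetic acid. The epoxide's ring has three members. O3 is the outer oxygen of the peroxide unit on the left and the ring oxygen on the right.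

The bond changes are the same in both members. New on the right are C1-O3 and C10-O3, which close the ring, and H3-O2, the oxygen-hydrogen bond of the acid. Gone are O3-O4 and O3-H3. C1-C10 drops to a single bond. C9-O2 drops to a single bond and O4-C9 rises to a double bond, so the carbonyl oxygen is O2 on the left and O4 on the right.

The one group changed is the substituent on C10. In the 1,3-dioxolan-2-yl member it is a five-membered ring with two oxygens, bonded through the carbon between them. In the trimethylsilyl member it is a silicon carrying three methyl groups, bonded through the silicon. On both sides of each reaction this group sits directly on C10, an atom whose bonds change: an alkene carbon on the left, an epoxide ring carbon on the right.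

What is compared throughout is the reaction energy at B3LYP-D3(BJ)/def2-SVP in the gas phase; either member's reaction energy is a difference between the separate, relaxed molecules of the two sides: right-hand side less left-hand side; which member has the lower, that is the more negative, reaction energy is said only for differences above 1.0 kcal/mol; neither kind of energy has structures of its own: structures and harmonic frequencies are those of B3LYP-D3(BJ)/def2-SVP; in the zero-point-corrected energy each molecule's electronic energy is raised by the zero-point energy of its harmonic vibrations.

For the reaction energy in electronic energy the calculation returns -51.4 kcal/mol for the 1,3-dioxolan-2-yl member and -46.4 kcal/mol for the trimethylsilyl member; the 1,3-dioxolan-2-yl member's reaction energy is the lower of the two, by 5.0 kcal/mol.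

In the zero-point-corrected energy, -49.8 kcal/mol is computed as the reaction energy of the 1,3-dioxolan-2-yl member, -45.2 kcal/mol as that of the trimethylsilyl member, so that the 1,3-dioxolan-2-yl member lies 4.6 kcal/mol lower.

Subtracting the 1,3-dioxolan-2-yl member's reaction energy from the trimethylsilyl member's gives the energy of a formal exchange: the trimethylsilyl member's reaction forwards, the 1,3-dioxolan-2-yl member's backwards.

The step from electronic energy to the zero-point-corrected energy changes the reaction energy of the 1,3-dioxolan-2-yl member by +1.6 kcal/mol and that of the trimethylsilyl member by +1.2 kcal/mol; with its sign, the difference is +5.0 kcal/mol before and +4.6 kcal/mol after the change, 0.4 kcal/mol apart.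

Within the class (570 counted pairs from 412 reactions), by size, reaction energies shift by 1.5 kcal/mol in the median and differences change by 0.1 kcal/mol; eight in ten differences change by no more than 0.2 kcal/mol; ranking is possible in electronic energy for 314 pairs: in the zero-point-corrected energy the ranking comes out the same in 288, opposite in none, too close to call in 26; this pair is part of that count.

Looking ahead to the next pair of this class, take the difference in the zero-point-corrected energy to be its value in electronic energy: within 0.2 kcal/mol of that value eight times out of ten; the lower member stays the lower in 288 of 314 pairs that can be ranked; for a single reaction energy the median shift is 1.5 kcal/mol, two times the difference's 0.1 kcal/mol or more; the counts compare one setting with the other and give no verdict on the harmonic treatment.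

In this pair the difference changes by 0.4 kcal/mol, outside the rule's 0.2 kcal/mol; the 1,3-dioxolan-2-yl member stays the lower member, in electronic energy and in the zero-point-corrected energy.

How often such an estimate holds was counted on some computed cases of the class; for further cases it may hold less often.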